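Two new bonds have to be made in `[CH:1]#[N+:9][O-:8].C[CH:6]=[S:5]>>C[C@@H:6]1[O:8][N:9]=[CH:1][S:5]1`: C1-S5 and O8-C6. As drawn, no bond is cut outright. C1-N9, a triple bond on the left, stands as a double bond in the ring on the right, and S5-C6 drops to a single bond. Anyone planning this ring starts by walking around the product with a finger: C1, S5, C6, O8, N9 and back to C1, five atoms. Three of those atoms come from one molecule and two from the other.

The molecule that brings three is `[CH:1]#[N+:9][O-:8]`. Its carbon C1 has one hydrogen and a triple bond to N9, N9 carries the plus charge, and O8 carries the minus charge. C1 and O8 are the two atoms that take new bonds. The other molecule brings S5 and C6, joined by a double bond. Sulfur goes to C1, oxygen goes to C6, and the product has no formal charges left. At the transition state the reacting atoms form a ring of five atoms in every member of this series. Every member also uses that same three-atom partner, and the variation sits in the other molecule.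

Three things are open. How high is the barrier in each member? What does closing the ring bring in energy? And how far, and how evenly, have the two new bonds come at the transition state?

The four members differ in one place: the group on C6. That group sits directly on a reacting atom, on the carbon that ends up bonded to both S5 and O8. In `CC=S` it is the methyl group, in `CCC=S` the ethyl group, in `S=Cc1ncco1` the oxazol-2-yl group, and in `C=S` it is hydrogen, which leaves a methylene end on the carbon-sulfur double bond.

Sorted by what is drawn, they fall into three groups. The methyl and ethyl members have a plain saturated carbon chain on C6, and the two differ by one carbon at the end of that chain. The oxazol-2-yl member has a five-membered ring on C6, joined through the ring carbon that stands between the ring oxygen and the ring nitrogen. That ring brings its own oxygen and nitrogen two bonds from C6, and those ring atoms take no part in the bonds that change. The hydrogen member has no carbon group on C6 at all. In the methyl, ethyl and oxazol-2-yl members C6 carries one hydrogen beside its group and becomes a stereocentre in the product, as in `[CH:1]1=[N:9][O:8][C@@H:6](c2ncco2)[S:5]1`, while `[CH:1]1=[N:9][O:8][CH2:6][S:5]1` has two hydrogens on C6.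

The drawings can take us no further, and energies come next. Barriers are counted from the separated molecules; unless something else is named they are given in electronic energy, in the gas phase, at ωB97M-V/def2-TZVP//B3LYP-D3(BJ)/def2-SVP.

How high is the climb to that ring of five atoms? Across the four members, in rising order of the barrier in electronic energy above the separated molecules at ωB97M-V/def2-TZVP//B3LYP-D3(BJ)/def2-SVP in the gas phase: the hydrogen member, 3.4 kcal/mol; the ethyl member, 4.9 kcal/mol, and the methyl member, 5.0 kcal/mol, and the oxazol-2-yl member, 5.2 kcal/mol, about the same. The spread comes to a range of 1.8 kcal/mol between the lowest and the highest value of the barrier in electronic energy above the separated molecules at ωB97M-V/def2-TZVP//B3LYP-D3(BJ)/def2-SVP in the gas phase in the series.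

Now the energy of the whole step. Ring closure with the methyl group on C6 comes to a reaction energy of -48.6 kcal/mol in electronic energy between the separate, relaxed molecules of the two sides at ωB97M-V/def2-TZVP//B3LYP-D3(BJ)/def2-SVP in the gas phase for the methyl member. Adding one carbon to that chain brings us to a reaction energy of -49.1 kcal/mol in electronic energy between the separate, relaxed molecules of the two sides at ωB97M-V/def2-TZVP//B3LYP-D3(BJ)/def2-SVP in the gas phase for the ethyl member. The calculation assigns the ring-bearing partner a reaction energy of -44.5 kcal/mol in electronic energy between the separate, relaxed molecules of the two sides at ωB97M-V/def2-TZVP//B3LYP-D3(BJ)/def2-SVP in the gas phase for the oxazol-2-yl member. For the methylene end there is a reaction energy of -49.9 kcal/mol in electronic energy between the separate, relaxed molecules of the two sides at ωB97M-V/def2-TZVP//B3LYP-D3(BJ)/def2-SVP in the gas phase for the hydrogen member.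

What remains is the transition state itself. Bond orders are Wiberg bond orders in the IAO basis, at B3LYP-D3(BJ)/def2-SVP. The transition state is early in all four members.

How far has each new bond come there? With the methyl group on C6, C1-S5 stands at 26% of its change in bond order at the transition state of the methyl member, and O8-C6 stands at 21% of its change in bond order. For the ethyl group one figure serves: the two forming bonds have made 23% of their change in bond order on average at the transition state of the ethyl member. Turning to the oxazol-2-yl group, C1-S5 stands at 30% of its change in bond order at the transition state of the oxazol-2-yl member, and O8-C6 stands at 17% of its change in bond order. With hydrogen on C6, C1-S5 stands at 25% of its change in bond order at the transition state of the hydrogen member, and O8-C6 stands at 22% of its change in bond order.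

How evenly do the two new bonds come on in each member? Put as one figure per member, in rising order of the synchronicity at the transition state: the oxazol-2-yl member, 0.73; the ethyl member, 0.89, and the methyl member, 0.91, and the hydrogen member, 0.94, about the same.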